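`F[Si:4](F)(F)[CH2:6]/[CH:5]=[CH:3]/c1ccccn1`

Let us begin with what sits on the atoms that matter. Si4 carries three fluorines and is attached to the methylene carbon C6. C6 is joined to C5, C5 is double-bonded to C3, and C3 carries one hydrogen and a pyridine ring, attached through the ring carbon next to the nitrogen. Now we write out the whole step: `F[Si:4](F)(F)[CH2:6]/[CH:5]=[CH:3]/c1ccccn1>>F[Si:4](F)(F)[C@@H:3](c1ccccn1)[CH:5]=[CH2:6]`. The step drawn here, read from left to right, is a 1,3-silyl shift of an allylsilane.

On the right, C3 holds Si4, the ring and C5, while C5 is double-bonded to the terminal carbon C6. What has to change? Si4-C3 forms and Si4-C6 breaks, and both bonds belong to the same silicon. In the chain, C6-C5 rises to a double bond and C5-C3 drops to a single bond.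

That leaves us with some open questions. How far does the silicon stand from each carbon at the saddle point? How far has each bond come? What happens to the charges on C6, C3 and the silicon?

Bond orders are Wiberg bond orders in the IAO basis and charges are IAO charges, at B3LYP-D3(BJ)/def2-SVP. For scale, the path has an Si4-C6 distance of 1.85 Å at the reactant end of the path and an Si4-C3 distance of 1.87 Å at the product end of the path. The saddle point itself has 2.20 Å for Si4-C3 and 2.21 Å for Si4-C6 at the transition state. Now for progress: Si4-C3 stands at 38% of its change in bond order, and Si4-C6 stands at 64% of its change in bond order. At the transition state, Si4-C3 is less advanced than Si4-C6. Turning to the three-carbon chain, we find a C6-C5 bond order of 1.31 at the transition state and a C5-C3 bond order of 1.23.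

Where between reactant and product does this structure lie? This is a central transition state, and the path has a single stage. For the two silicon bonds, the calculation has a synchronicity of 0.75 at the transition state.

Next, the charges along the path. On C6 we pass from -0.58 e on C6 at the reactant end of the path to -0.43 e on C6 at the transition state. On C3 we pass from -0.16 e on C3 at the reactant end of the path to -0.31 e on C3 at the transition state. The silicon itself goes from 1.78 e on Si4 at the reactant end of the path to 1.79 e on Si4 at the transition state.

How high is the climb to this saddle point, and where does the step end? Here the level is ωB97M-V/def2-TZVP//B3LYP-D3(BJ)/def2-SVP in the gas phase, energies are told in electronic energy and a barrier is measured from the reactant at its lowest located minimum, save where something else is named. For the climb, the calculation gives a 44.3 kcal/mol barrier above the reactant at its lowest located minimum, in electronic energy at ωB97M-V/def2-TZVP//B3LYP-D3(BJ)/def2-SVP in the gas phase. The step closes with a reaction energy that comes to 4.0 kcal/mol between the reactant and the product, each at its lowest located minimum, in electronic energy at ωB97M-V/def2-TZVP//B3LYP-D3(BJ)/def2-SVP in the gas phase.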